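The reacting atoms of `CC(=O)[N-:7][N+:8](C)=[CH2:9]` carry an acetyl group on N7 and a methyl group on N8, and C9 is a methylene end. In `C1CC1[CH:6]=[CH2:2]` a cyclopropyl group sits on C6, and C2 is a methylene end. The two molecules give `CC(=O)[N:7]1[N:8](C)[CH2:9][CH2:2][C@@H:6]1C1CC1`.

The step drawn here, read from left to right, is a 1,3-dipolar cycloaddition of an azomethine imine to an alkene.

Where do the formal charges and the multiple bonds lie? N7 carries the negative charge and N8 the positive one, and N8 is doubly bonded to C9. The double bond of the alkene joins C2 and C6. The product carries no formal charge.

Which bonds change? Two bonds form. C9-C2 forms between the two methylene ends, and N7-C6 forms between the negatively charged nitrogen and the carbon bearing the cyclopropyl group. C9-N8 drops to a single bond, and C2-C6 drops to a single bond.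

What does the product look like? Its ring has five atoms, N7, N8, C9, C2 and C6, with the two nitrogens adjacent. C6 is drawn as a stereocentre with one configuration.

The level is B3LYP-D3(BJ)/def2-SVP throughout, and the kind of energy is electronic; barriers are heights above the separated molecules; every structure stays as optimised in the gas phase; a solvent model changes the energy alone.

This step's barrier stands at 5.7 kcal/mol in the gas phase and at 7.1 kcal/mol in a conductor-like polarizable continuum model of acetonitrile; the shift with the change of medium is +1.4 kcal/mol.

Across the 221 steps counted in this class, the median shift of the barrier is +3.0 kcal/mol; eight of ten lie between +1.4 kcal/mol and +5.1 kcal/mol; this step, itself counted, lies at the lower edge of that span.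

With a further step of the class in view, the barrier in the gas phase plus 3.0 kcal/mol serves as the estimate of the one in the conductor-like model of acetonitrile, plus or minus 2.1 kcal/mol (so far does the span reach from its median); the margin tells how well the one medium's barrier can stand in for the other's, nothing on the continuum model's accuracy; the margin of this class is larger than half of its median shift (2.1 kcal/mol against 3.0 kcal/mol): in eight of ten counted steps the barrier shifts the same way, by +1.4 kcal/mol at one end and +5.1 kcal/mol at the other.

On the present step 5.7 kcal/mol plus 3.0 kcal/mol comes out at 8.7 kcal/mol; computed in the conductor-like model of acetonitrile, the barrier is 7.1 kcal/mol; the two lie 1.6 kcal/mol apart, inside the margin; with nothing added the gap would be 1.4 kcal/mol: on this step the rule does worse than leaving the barrier as it is.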